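Question: for the cycloaddition `CS[c:1]1o[cH:4][cH:8][cH:9]1.O=C(C(F)(F)F)[CH:6]=[CH2:2]>>CS[C@@:1]12O[C@@H:4]([CH:8]=[CH:9]1)[CH2:2][C@@H:6]2C(=O)C(F)(F)F`, how high is the barrier, and how does the number depend on the level at which the energy is evaluated?

At the saddle point the reacting atoms form a ring of six atoms: C1, C9, C8 and C4 of the furan `CS[c:1]1[cH:9][cH:8][cH:4]o1`, C2 and C6 of the enone `[CH2:2]=[CH:6]C(=O)C(F)(F)F`. The approach is exo and the enone is s-cis. C1 carries the methylthio group, and C6 carries the trifluoroacetyl group. Two bonds form: C1-C6 is a new bond, and C4-C2 is a new bond as well. Inside the furan part, C1-C9 drops to a single bond, C8-C4 drops to a single bond, and C9-C8 rises to a double bond. In the enone, C6-C2 drops to a single bond. The product `CS[C@@]12C=C[C@@H](C[C@@H]1C(=O)C(F)(F)F)O2` is a bicycle bridged by the former furan oxygen.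

The saddle point and the minima on both sides were optimised at B3LYP-D3(BJ)/def2-SVP in the gas phase; every other level is a single point on those geometries. As for the convention, unless something else is named, an energy here is an electronic energy at B3LYP-D3(BJ)/def2-SVP in the gas phase, and a barrier is counted from the separated molecules. How high is the barrier at the level of the geometry, and what does the step release there? The calculation finds a barrier of 3.7 kcal/mol in electronic energy above the separated molecules at B3LYP-D3(BJ)/def2-SVP in the gas phase. Beside it stands a reaction energy of -9.5 kcal/mol in electronic energy between the separate, relaxed molecules of the two sides at B3LYP-D3(BJ)/def2-SVP in the gas phase.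

What remains of this number once the dispersion term is taken out? On the same geometries comes a barrier of 14.3 kcal/mol in electronic energy above the separated molecules at B3LYP/def2-SVP//B3LYP-D3(BJ)/def2-SVP in the gas phase, with a reaction energy of 0.7 kcal/mol in electronic energy between the separate, relaxed molecules of the two sides at B3LYP/def2-SVP//B3LYP-D3(BJ)/def2-SVP in the gas phase. Put as a shift, at B3LYP-D3(BJ)/def2-SVP, in electronic energy, the D3(BJ) dispersion term lowers the barrier, counted from the separated molecules, by 10.6 kcal/mol.

What does the other small basis set give? Here the result is a barrier of 4.2 kcal/mol in electronic energy above the separated molecules at B3LYP-D3(BJ)/6-31G(d)//B3LYP-D3(BJ)/def2-SVP in the gas phase. In the computed numbers, going from B3LYP-D3(BJ)/def2-SVP to B3LYP-D3(BJ)/6-31G(d)//B3LYP-D3(BJ)/def2-SVP, in electronic energy in the gas phase, moves the barrier, counted from the separated molecules, by 0.5 kcal/mol, which counts as about the same.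

Next comes a level that differs in both respects, with a barrier of 5.3 kcal/mol in electronic energy above the separated molecules at PBE0-D3(BJ)/def2-TZVP//B3LYP-D3(BJ)/def2-SVP in the gas phase and a reaction energy of -13.2 kcal/mol in electronic energy between the separate, relaxed molecules of the two sides at PBE0-D3(BJ)/def2-TZVP//B3LYP-D3(BJ)/def2-SVP in the gas phase. Going from B3LYP-D3(BJ)/def2-SVP to PBE0-D3(BJ)/def2-TZVP//B3LYP-D3(BJ)/def2-SVP, in electronic energy in the gas phase, raises the barrier, counted from the separated molecules, by 1.5 kcal/mol.

The two remaining levels share one functional and differ in basis set. With the basis set of the geometry, going from B3LYP-D3(BJ)/def2-SVP to ωB97X-D/def2-SVP//B3LYP-D3(BJ)/def2-SVP, in electronic energy in the gas phase, raises the barrier, counted from the separated molecules, by 5.0 kcal/mol. The reaction energy that belongs to it is a reaction energy of -14.5 kcal/mol in electronic energy between the separate, relaxed molecules of the two sides at ωB97X-D/def2-SVP//B3LYP-D3(BJ)/def2-SVP in the gas phase. With the triple-zeta basis set, going from B3LYP-D3(BJ)/def2-SVP to ωB97X-D/def2-TZVP//B3LYP-D3(BJ)/def2-SVP, in electronic energy in the gas phase, raises the barrier, counted from the separated molecules, by 8.8 kcal/mol. The energy of the step is then a reaction energy of -8.6 kcal/mol in electronic energy between the separate, relaxed molecules of the two sides at ωB97X-D/def2-TZVP//B3LYP-D3(BJ)/def2-SVP in the gas phase.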